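In `COC(=O)[C:5](/[CH:8]=[CH:3]/c1ccncc1)=[N+:6]=[N-:9]>>COC(=O)[C:5]1=[CH:8][C@@H:3](c2ccncc2)[N:9]=[N:6]1`, the one bond to be made is C3-N9, and no bond has to be broken outright: every pair of atoms joined on the left stays joined on the right.

The step drawn here, read from left to right, is a 1,5-electrocyclisation of a vinyldiazo compound to a 3H-pyrazole.

What is the molecule on the left? It is a methyl ester with a diazo group on C5. N6 is bonded to C5 and carries the formal positive charge, while N9 stands at the open end of the chain and carries the formal negative charge. C5 also bears C8, which is joined by a double bond, drawn trans, to C3.

What is the molecule on the right? It is a five-membered ring of C5, C8, C3, N9 and N6, with no formal charges. The two nitrogens are neighbours in this ring, joined by a double bond.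

Which other bonds differ as drawn? C3-C8 drops to a single bond. C8-C5 rises to a double bond. The carbon-nitrogen bond at C5 is drawn double on the left and single on the right.

What sits at the reacting atoms? C3 carries one hydrogen and a pyridine ring, attached through the ring carbon opposite the ring nitrogen. On the right, its four partners are that hydrogen, that ring, C8 and N9; all four differ, and C3 is drawn as a stereocentre of one configuration. C8 carries one hydrogen, and C5 carries the ester group.

Reaction energies are differences between the reactant and the product, each at its lowest located minimum; the energies are electronic, in the gas phase; only the level of the energy changes: the geometries are those of B3LYP-D3(BJ)/def2-SVP. This step's reaction energy is 9.6 kcal/mol at B3LYP/def2-SVP and 8.5 kcal/mol at B3LYP-D3(BJ)/def2-SVP, a shift of -1.1 kcal/mol. Over 97 counted steps of this class, the same change of level shifts the reaction energy by +0.4 kcal/mol in the median, by 0.0 kcal/mol to +0.7 kcal/mol in eight of ten; this step, one of those counted, lies under that span. As to a further step of the class, add 0.4 kcal/mol to its reaction energy at B3LYP/def2-SVP to estimate the one at B3LYP-D3(BJ)/def2-SVP; the margin is 0.4 kcal/mol, as far as that span reaches from the median; it is the shift's spread that the margin measures: how near either level comes to the true value is another matter. Applied to this step, the rule turns 9.6 kcal/mol into 10.0 kcal/mol (plus 0.4 kcal/mol); the calculation at B3LYP-D3(BJ)/def2-SVP has 8.5 kcal/mol, a gap of 1.5 kcal/mol, outside the margin. This step's reaction energy is better taken from ωB97M-V/def2-TZVP, which on the same geometries gives -1.5 kcal/mol.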